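Here is the step on our board, and we read it from left to right: `[N-:1]=[N+:2]=[O:6].CCO[C:9]1=[CH:8]CCCC1>>CCO[C@:9]12CCCC[C@H:8]1[O:6][N:2]=[N:1]2`. The forecaster thought straight away that this dipole would be a reluctant one and that closing the ring would bring a poor return in bonding. The step drawn here, read from left to right, is a 1,3-dipolar cycloaddition of nitrous oxide to an alkene. Let us name the players before we go on: partner A is `[N-:1]=[N+:2]=[O:6]`, which bears N1, N2 and O6, and partner B is `CCO[C:9]1=[CH:8]CCCC1`, which bears C8 and C9. Reading the drawing, we see two new bonds form, O6-C8 and N1-C9. They close a five-membered ring on the six-membered carbocycle. C9 keeps its ethoxy group and C8 keeps its hydrogen. The C8-C9 double bond drops to a single bond, and the same goes for O6-N2.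

Now we follow the forecaster along the ring. The forecaster judged that C8, the carbon remote from the ethoxy group, would be the nucleophilic site. It reasoned that positive charge would build on C9 as C8 approached O6. It pictured negative charge gathering on the nitrogen end of the dipole. The forecaster concluded that this separation of charge would pull the two new contacts apart in length. O6-C8 should be the shorter distance at the transition state, and N1-C9 should be clearly the longer. For the energy, the forecaster argued that the dipole would have to bend strongly. It expected the ethoxy group to help at C9 but thought that this help would be unable to offset the inertness of the dipole. The forecaster concluded that the transition state would be central.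

We leave those expectations on the board and turn to the calculation, taking the geometry of the saddle point to begin with. The optimised structure has O6-C8 at 2.04 Å at the transition state. The forecast of 1.98 Å for O6-C8 came out 0.06 Å too short, which counts as a hit. On the other side of the ring we read N1-C9 at 2.05 Å. The forecast of 2.35 Å for N1-C9 came out 0.30 Å too long. For scale, the finished ring has O6-C8 at 1.44 Å at the product end of the path and N1-C9 at 1.50 Å.

What does the path look like as a whole? Along the path the bonds change in one stage. To say how far the bonds have come at the saddle point, we need one convention on the board. Bond orders are Wiberg bond orders in the IAO basis and charges are IAO charges, at B3LYP-D3(BJ)/def2-SVP. In the ring being made, the bond order of O6-C8 at the transition state, 0.37, and that of N1-C9, 0.41, are about the same. In the old framework of the two molecules we find a bond order of 1.34 for O6-N2 at the transition state, a bond order of 1.35 for C8-C9 and a bond order of 2.06 for N1-N2. O6-C8 has covered 39% of the way to its product bond order, and N1-C9 has covered 44% of the way to its product bond order. The two forming bonds have made 42% of their change in bond order on average. The blind forecast that the transition state would be central holds: the transition state is central.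

Let us look at the orbitals of the two molecules. Partner B offers the HOMO of partner B at -5.8 eV at B3LYP-D3(BJ)/def2-SVP, and partner A offers the LUMO of partner A at -0.5 eV at B3LYP-D3(BJ)/def2-SVP. The opposite pairing uses the HOMO of partner A at -9.4 eV at B3LYP-D3(BJ)/def2-SVP and the LUMO of partner B at 1.0 eV at B3LYP-D3(BJ)/def2-SVP. The gap from the HOMO of partner A to the LUMO of partner B at B3LYP-D3(BJ)/def2-SVP, 10.4 eV, is larger than the gap from the HOMO of partner B to the LUMO of partner A at B3LYP-D3(BJ)/def2-SVP, 5.3 eV. In the electron bookkeeping at the saddle point, partner B has given up 0.27 e of charge at the transition state, and partner A has taken up 0.27 e of charge at the transition state.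

Now we come to the energies, and we fix the convention once: unless something else is named, barriers are counted from the complex of the two partners and given in electronic energy, in the gas phase, at B3LYP-D3(BJ)/def2-TZVP//B3LYP-D3(BJ)/def2-SVP. We can split the climb into what each molecule pays to deform and what the two get back from meeting. The electronic distortion energy of partner A at B3LYP-D3(BJ)/def2-SVP in the gas phase, 41.9 kcal/mol, is larger than that of partner B, 13.4 kcal/mol. The 41.9 kcal/mol of electronic energy to distort partner A, the 13.4 kcal/mol of electronic energy to distort partner B and the electronic interaction energy of -26.6 kcal/mol between them add up to the barrier of 28.7 kcal/mol in electronic energy above the separated molecules at B3LYP-D3(BJ)/def2-SVP in the gas phase. Between the two ends of the step, the calculation has a reaction energy that comes to 2.5 kcal/mol in electronic energy between the minima at the two ends of the path at B3LYP-D3(BJ)/def2-TZVP//B3LYP-D3(BJ)/def2-SVP in the gas phase. What remains is the height of the pass, and here we arrive at a barrier of 35.2 kcal/mol in electronic energy above the complex of the two partners at B3LYP-D3(BJ)/def2-TZVP//B3LYP-D3(BJ)/def2-SVP in the gas phase. The blind forecast of 26.0 kcal/mol for the barrier in electronic energy above the complex of the two partners at B3LYP-D3(BJ)/def2-TZVP//B3LYP-D3(BJ)/def2-SVP in the gas phase came out 9.2 kcal/mol too low. This step's reaction energy is better taken from ωB97M-V/def2-TZVP, which on the same geometries gives -6.7 kcal/mol. In electronic energy the step is therefore downhill, not uphill.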